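`COC(OC)[C:2]1=[C:7](C)[CH2:9][S:1](=O)(=O)[CH2:5]1>>COC(OC)[C:2]([C:7](C)=[CH2:9])=[CH2:5].O=[S:1]=O`

`CO[C:2]1=[C:7](C)[CH2:9][S:1](=O)(=O)[CH2:5]1>>CO[C:2]([C:7](C)=[CH2:9])=[CH2:5].O=[S:1]=O`

One class holds both reactions shown: taken from left to right as drawn, either one is a cheletropic loss of sulfur dioxide from a 3-sulfolene to a diene.

The single change between the two structures lies on C2: the dimethoxymethyl member has a dimethoxymethyl group there, the methoxy member a methoxy group. The left-hand side of each reaction is one molecule, a five-membered ring that holds one sulfur atom with two oxygen atoms on it and one carbon-carbon double bond. The right-hand side is two molecules, an open-chain diene and sulfur dioxide. In both reactions C9-S1 and C5-S1 break, and S1 has no bond to carbon on the right-hand side. C9-C7 rises to a double bond, C2-C5 rises to a double bond, and C7-C2 drops to a single bond. The dimethoxymethyl group is attached through its central carbon, the methoxy group through its oxygen atom. On the left-hand side the changed group stands on C2, a ring atom of the double bond, and C2 is bonded to C5, which is bonded to S1. On the right-hand side it stands on the same atom, now an inner carbon of the diene, with C5 as a methylene end. The group therefore sits directly on an atom whose bonds change.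

The reaction energies compared are electronic ones, from the single level B3LYP-D3(BJ)/def2-SVP; two reaction energies within 1.0 kcal/mol of each other are too close to call; otherwise the more negative one is named as the lower; right-hand side less left-hand side, taken between the separate, relaxed molecules of the two sides: that is either member's reaction energy; the structures of reactants and products were optimised once, in the gas phase, and both media use them. In the gas phase the dimethoxymethyl member shows a reaction energy of 11.1 kcal/mol, the methoxy member one of 5.0 kcal/mol; the two differ by 6.1 kcal/mol, with the methoxy member the lower. In a conductor-like polarizable continuum model of toluene the reaction energy of the dimethoxymethyl member is 12.7 kcal/mol and that of the methoxy member 7.0 kcal/mol: a difference of 5.7 kcal/mol, and the methoxy member lies lower. On paper, the methoxy member's reaction forwards and the dimethoxymethyl member's backwards add up to an exchange, whose energy is the methoxy member's reaction energy less the dimethoxymethyl member's. As the medium changes, the dimethoxymethyl member's reaction energy shifts by +1.6 kcal/mol, the methoxy member's by +2.0 kcal/mol; with its sign, the difference is -6.1 kcal/mol before and -5.7 kcal/mol after the change, 0.4 kcal/mol apart. In this class, where 365 pairs of 285 reactions are counted, by size, reaction energies shift by 1.7 kcal/mol in the median and differences change by 0.2 kcal/mol; eight in ten differences change by no more than 0.5 kcal/mol; a lower member can be named in the gas phase in 269 pairs: in the conductor-like model of toluene the same member is lower in 262, the other in none, and the call is too close in 7; this pair is part of that count. For one more pair from the class, take the difference as it stands in the gas phase and use that value in the conductor-like model of toluene: eight pairs out of ten stay within 0.5 kcal/mol; the lower member stays the lower in 262 of 269 pairs that can be ranked; for a single reaction energy the median shift is 1.7 kcal/mol, two times the difference's 0.2 kcal/mol or more; what is measured is the change of medium, not the error of the continuum model. For this pair the rule is off by 0.4 kcal/mol, a miss within the 0.5 kcal/mol that covers eight pairs in ten; the methoxy member stays the lower member, in the gas phase and in the conductor-like model of toluene.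

How often such an estimate holds was counted on some computed cases of the class; for further cases it may hold less often.

Oxidised sulfur needs a larger basis than def2-SVP. With the geometries unchanged, a better level, ωB97M-V/def2-TZVP, gives gas-phase reaction energies of +19.2 kcal/mol for the dimethoxymethyl member and +14.5 kcal/mol for the methoxy member.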